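Start with the drawing, class: `FC(F)(F)/[CH:2]=[CH:9]/[CH:1]=[CH2:8].C[C:5](C(=O)C(F)(F)F)=[CH2:6]>>C[C@:5]1(C(=O)C(F)(F)F)[CH2:8][CH:1]=[CH:9][C@@H:2](C(F)(F)F)[CH2:6]1`. On the left, one molecule is a chain of four carbons with a trifluoromethyl group on C2 at one end and a bare methylene, C8, at the other. Partner A is `[CH2:8]=[CH:1]/[CH:9]=[CH:2]/C(F)(F)F`, which bears C1, C2, C8 and C9, and partner B is `[CH2:6]=[C:5](C)C(=O)C(F)(F)F`, which bears C5 and C6. In partner B, C5 carries a methyl group and a trifluoroacetyl group, and C6 is a bare methylene end.

As drawn, from left to right, this step is a Diels-Alder reaction.

What has to change? C8-C5 forms and C2-C6 forms, so a ring of six carbons closes. C1-C9 rises to a double bond, while C8-C1, C9-C2 and C5-C6 each drop to a single bond. Now look at the pairing. The methylene C8 joins C5, which keeps both of its groups, and C2, which keeps the trifluoromethyl group, joins the methylene C6. So each new bond links a substituted carbon to a methylene, yet the substituents differ. Which new bond moves sooner? Which partner gives electrons?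

Go to the transition state, which is endo, with the trifluoroacetyl group as reference. How long are the new bonds there? The optimised structure has lengths of 2.63 Å for C8-C5 and 2.05 Å for C2-C6 at the transition state. For scale, the path ends with C8-C5 measuring 1.58 Å at the product end of the path and C2-C6 measuring 1.54 Å.

Before you compare the bonds, one convention: the bond orders are of Wiberg's kind, in the IAO basis and the charges are IAO charges, at B3LYP-D3(BJ)/def2-SVP. So how far has each bond come? C8-C5 has covered 20% of the way to its product bond order at the transition state, and C2-C6 has covered 47% of the way to its product bond order. As for the sequence, along the path C2-C6 changes before C8-C5. And where does this point lie between the two ends? The saddle point is early, and the path has a single stage.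

How high is the climb? Unless something else is named, barriers are counted from the separated molecules and given in free energy (harmonic, 1 atm), in the gas phase, at ωB97M-V/def2-TZVP//B3LYP-D3(BJ)/def2-SVP. For this step the calculation gives a barrier that comes to 32.7 kcal/mol above the separated molecules, in free energy (harmonic, 1 atm) at ωB97M-V/def2-TZVP//B3LYP-D3(BJ)/def2-SVP in the gas phase.

Back to the electrons: which way do they go? Partner A has given up 0.11 e of charge at the transition state, and partner B has taken up 0.11 e of charge at the transition state. What about the frontier orbitals? The gap from the HOMO of partner B to the LUMO of partner A at B3LYP-D3(BJ)/def2-SVP, 6.1 eV, is larger than the gap from the HOMO of partner A to the LUMO of partner B at B3LYP-D3(BJ)/def2-SVP, 4.7 eV.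

What does it cost, in electronic energy, to bend each partner into shape, and what comes back? The 18.0 kcal/mol of electronic energy to distort partner A, the 12.1 kcal/mol of electronic energy to distort partner B and the electronic interaction energy of -21.8 kcal/mol between them add up to the barrier of 8.3 kcal/mol in electronic energy above the separated molecules at B3LYP-D3(BJ)/def2-SVP in the gas phase.

Where does the step end? It ends with a -24.2 kcal/mol reaction energy between the separate, relaxed molecules of the two sides, in free energy (harmonic, 1 atm) at ωB97M-V/def2-TZVP//B3LYP-D3(BJ)/def2-SVP in the gas phase.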